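`CC(C)(CC#N)[c:6]1[n:5][s:4][c:8](=O)[o:3]1`

The bonds to settle are C6-O3 and S4-C8, both of them broken in `CC(C)(CC#N)[c:6]1[n:5][s:4][c:8](=O)[o:3]1>>CC(C)(CC#N)[C:6]#[N+:5][S-:4].O=[C:8]=[O:3]`. The step drawn here, read from left to right, is a loss of carbon dioxide from a 1,3,4-oxathiazol-2-one to a nitrile sulfide. The reactant `CC(C)(CC#N)[c:6]1[n:5][s:4][c:8](=O)[o:3]1` is a five-membered ring. Going round it, C6 is bonded to N5, N5 to S4, S4 to C8, C8 to O3, and O3 back to C6. C8 also bears a carbonyl oxygen outside the ring. C6 carries a carbon with two methyl groups and a cyanomethyl group on it, and that carbon has no hydrogen of its own. Neither S4 nor O3 bears a substituent: each has just its two ring neighbours. The ring comes apart into two molecules, and no bond forms between atoms that were unbonded in the reactant. One product is the open-chain nitrile sulfide `CC(C)([C:6]#[N+:5][S-:4])CC#N`. In it, C6 is joined to N5 by a triple bond, and S4 is the end atom, bonded to N5 alone. Its drawing carries formal charges, plus on N5 and minus on S4. The other product is carbon dioxide `O=[C:8]=[O:3]`, with O3 and the former carbonyl oxygen both on C8. C8-O3 rises to a double bond. By reaction energy is meant the difference between the separate, relaxed molecules of the two sides; only the level of the energy changes: the geometries are those of B3LYP-D3(BJ)/def2-SVP; electronic energies in the gas phase are used throughout. This step's reaction energy reads 17.6 kcal/mol at B3LYP-D3(BJ)/def2-SVP and 23.9 kcal/mol at ωB97M-V/def2-TZVP: a shift of +6.3 kcal/mol. In this class, with 261 steps counted, the shift has a median of +7.5 kcal/mol, eight of ten from +6.1 kcal/mol to +9.0 kcal/mol; this step, one of those counted, lies inside that span. As to a further step of the class, add 7.5 kcal/mol to its reaction energy at B3LYP-D3(BJ)/def2-SVP to estimate the one at ωB97M-V/def2-TZVP, usually to within 1.5 kcal/mol (how far the span above reaches from its median); that margin is on the change of level alone. This step by the rule: 17.6 kcal/mol plus 7.5 kcal/mol comes to 25.1 kcal/mol, against 23.9 kcal/mol at ωB97M-V/def2-TZVP; the difference, 1.2 kcal/mol, is inside the margin.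

How often such an estimate holds was counted on some computed cases of the class; for further cases it may hold less often.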